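Note to self: read the drawing before anything else. The alkyne `[CH:4]#[C:6]CO` has a terminal carbon, C4, bearing one hydrogen, and an internal carbon, C6, bearing a hydroxymethyl group. The sulfenic acid `C[S:1][OH:3]` has a methyl group on S1, and S1 is bonded to O3, which carries H3. The whole step as drawn: `OC[C:6]#[CH:4].C[S:1][OH:3]>>C[S@:1]([C:6](CO)=[CH2:4])=[O:3]`. The step drawn here, read from left to right, is a syn addition of a sulfenic acid to an alkyne over five centres, giving the vinyl sulfoxide. The O3-H3 bond breaks and the C4-H3 bond forms, which puts H3 on the terminal carbon. The C6-S1 bond forms at the internal carbon. The C4-C6 triple bond drops to a double bond. New in `[CH2:4]=[C:6](CO)[S@@:1](C)=[O:3]`: C4 is a methylene end with two hydrogens, C6 bears S1 and the hydroxymethyl group, and S1 bears the methyl group, C6 and O3, now a doubly bonded oxygen with no hydrogen. B3LYP-D3(BJ)/def2-SVP for energies, geometries and harmonic frequencies alike, ideal gases at 298.15 K and 1 atm each; in this class two molecules meet at the saddle point, and barriers count from the separated molecules. To reach a free energy of activation the electronic barrier is corrected for zero-point energy, for thermal enthalpy and, through minus the temperature times its change, for entropy. A correction of +11.6 kcal/mol leads from this step's barrier of 3.8 kcal/mol in electronic energy to 15.4 kcal/mol in free energy. Taken alone the entropy term amounts to +13.3 kcal/mol; joining two freely moving molecules into one unit at the saddle point trades translation and rotation for vibration. The corrections of 338 counted steps of the class have a median of +10.7 kcal/mol; four fifths lie from +9.4 kcal/mol to +12.2 kcal/mol; the step told here lies inside that range. Once 10.7 kcal/mol was added, the electronic barrier came within the margin, 1.5 kcal/mol, of the barrier in free energy in at least four of five counted steps; estimate a further step likewise. 3.8 kcal/mol plus 10.7 kcal/mol makes 14.5 kcal/mol; computed: 15.4 kcal/mol; the gap, 0.9 kcal/mol, lies inside the margin.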